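The bonds first. In `Fc1ccccc1[C:3]([CH2:4][C:8](=[O:2])[O-:5])=[O:1]>>[O:2]=[C:8]=[O:5].Fc1ccccc1[C:3](=[CH2:4])[O-:1]` I have exactly one bond to break, C8-C4, and none to make between atoms that start apart.

Now I read the reactant, `[O:2]=[C:8]([O-:5])[CH2:4][C:3](=[O:1])c1ccccc1F`, atom by atom. C8 is the carboxylate carbon. It carries O2 and O5, and O5 holds the negative charge as drawn. C4 is a methylene carbon with two hydrogens, joined to C8 on one side and to C3 on the other. C3 is the ketone carbon. It bears O1 and the benzene ring, and the fluorine stands on the ring carbon next to the one that bears C3.

Then I read the right-hand side. `[O:2]=[C:8]=[O:5]` holds C8 between O2 and O5, with a double bond to each. `[CH2:4]=[C:3]([O-:1])c1ccccc1F` holds C4 as a terminal methylene on C3, and O1 carries the negative charge there. In the drawing, O5-C8 rises to a double bond. C4-C3 rises to a double bond. C3-O1 drops to a single bond.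

As drawn, from left to right, this step is a loss of carbon dioxide from a beta-keto carboxylate.

I write down what is open. How far does C8-C4 stretch along the path? Where does the transition state lie? How high is the barrier, and what does the whole step cost?

I need my terms in place. Unless something else is named, an energy here is an electronic energy at B3LYP-D3(BJ)/ma-def2-SVP (with p functions on hydrogen) in a conductor-like polarizable continuum model of water and a barrier is counted from the minimum at the reactant end of the path; the geometries were optimised in that medium too. Bond orders are Wiberg bond orders in the IAO basis.

C8-C4 is the bond I watch. By what point has it made half of its change? C8-C4 has made half of its change by 47% of the stretch of the path in which the bonds change.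

What length and order does C8-C4 have near the middle of the stretch, and what is the energy there? The point at 52% of the stretch of the path in which the bonds change has an electronic energy at B3LYP-D3(BJ)/ma-def2-SVP (with p functions on hydrogen) in a conductor-like polarizable continuum model of water of 19.2 kcal/mol above the minimum at the reactant end of the path, with 2.17 Å for C8-C4 (bond order 0.41).

I turn to the saddle point. Where does the transition state lie? The transition state comes at 79% of the stretch of the path in which the bonds change.

Is it early or late? Early or late is judged here by the bond order: the breaking bond has come 84% of its way at the transition state (early under 40%, late over 60%), which makes it late; the place on the way, in per cent of the stretch, is a second measure.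

The path has a single stage.

What do C8-C4 and the energy show at that place? The point at 79% of the stretch of the path in which the bonds change has an electronic energy at B3LYP-D3(BJ)/ma-def2-SVP (with p functions on hydrogen) in a conductor-like polarizable continuum model of water of 22.1 kcal/mol above the minimum at the reactant end of the path, with 2.48 Å for C8-C4 (bond order 0.16).

For the whole step I find a reaction energy that comes to 20.5 kcal/mol in electronic energy between the minima at the two ends of the path at B3LYP-D3(BJ)/ma-def2-SVP (with p functions on hydrogen) in a conductor-like polarizable continuum model of water.

How high is the barrier? The calculation gives a barrier of 22.1 kcal/mol in electronic energy above the minimum at the reactant end of the path at B3LYP-D3(BJ)/ma-def2-SVP (with p functions on hydrogen) in a conductor-like polarizable continuum model of water. Beside it stands a barrier of 21.5 kcal/mol in electronic energy above the minimum at the reactant end of the path at ωB97M-V/def2-TZVP//B3LYP-D3(BJ)/ma-def2-SVP (with p functions on hydrogen) in a conductor-like polarizable continuum model of water.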